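In `O=[C:9]=[CH:5]Cl.FC(F)(F)c1cccc([CH:1]=[O:2])c1>>O=[C:9]1[C@H:5](Cl)[C@@H:1](c2cccc(C(F)(F)F)c2)[O:2]1` the bonds to make are C5-C1 and C9-O2, and no bond on the drawing has to break outright. Two double bonds pay for the new ones: C5-C9 drops to a single bond, and C1-O2 drops to a single bond. That is the whole job, four bonds changing among four atoms.

Take the left-hand molecule, chloroketene. C9 carries two double bonds as drawn, one to C5 and one to its own oxygen, and the one to oxygen stays untouched and ends as the lactone carbonyl. C5 carries the chlorine and one hydrogen, and both stay on it through to the product. The right-hand molecule is a benzaldehyde. C1 is the aldehyde carbon, with one hydrogen and the benzene ring on it, and O2 is the aldehyde oxygen. The trifluoromethyl group stands meta on that ring, and no bond that changes touches it.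

Now follow the atoms round. C5 joins C1, C1 stays bound to O2, O2 joins C9, and C9 stays bound to C5, so a ring closes. The product is a four-membered lactone, with three carbons and one oxygen in the ring. Count neighbours as a check. C1 starts with three and ends with four: its hydrogen, the benzene ring, O2 and C5. C5 also goes from three to four, with C9, the chlorine, its hydrogen and C1. C9 goes from two to three, and O2 from one to two. Nothing is charged as drawn, on either side of the arrow. The chlorine and the benzene ring end up on adjacent ring carbons, and the drawing fixes the configuration at both C5 and C1. One molecule of each goes in, one molecule comes out, and every atom is kept. The thing to ask of the calculation is the height of the barrier at this one saddle point.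

Energies are electronic, at B3LYP-D3(BJ)/def2-SVP; the barrier is counted from the complex of the two partners; each number in a solvent rests on single points at the gas-phase geometries and is set against the gas phase; 0.5 kcal/mol or less counts as about the same. The calculation gives the step a barrier of 17.1 kcal/mol in the gas phase. In acetonitrile the conductor-like model lowers the barrier by 4.2 kcal/mol and SMD lowers it by 4.8 kcal/mol. In toluene the conductor-like model lowers the barrier by 2.0 kcal/mol and SMD lowers it by 2.3 kcal/mol. In the conductor-like model the barrier comes out 2.2 kcal/mol lower in acetonitrile than in toluene. Charges are IAO charges. The labelled atoms are the ketene carbons C9 and C5, the aldehyde carbon C1 and the aldehyde oxygen O2, where C5-C1 forms, C9-O2 forms, C5-C9 drops to a single bond and C1-O2 drops to a single bond. At the transition state the labelled atoms bear 0.17 e less charge, signs aside, than at the reactant end of the path. In every 100 of the 7,221 steps computed alike whose labelled atoms bear over 0.10 e less charge, signs aside, at the transition state, acetonitrile in the conductor-like model lowers the barrier in 31, raises it in 32 and leaves it about the same in 37: this step belongs to the 31 with the lower barrier; in SMD acetonitrile lowers this step's barrier.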